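What barrier belongs to the step `C[CH:3](C)[N+:8](N)(CN)[O-:4]>>C[CH:3](C)[O:4][N:8](N)CN`, and how far does it depend on the kind of calculation behind it? Here C3-O4 forms. In the same step C3-N8 breaks. The bonds that change in this step: a carbon-oxygen bond forms and a carbon-nitrogen bond breaks; the members of its class, steps that start from one molecule, drawn from a public data set and recomputed here, share this pattern. For the class it counts which bonds change and which of them share an atom, nothing else in the molecule; no member has more than 10 non-hydrogen atoms.

The reactant is a neutral molecule with two formal charges on neighbouring atoms: N8 carries the plus charge and O4, bonded to N8 alone, carries the minus charge. N8 has four substituents: O4, the isopropyl group through C3, an amino group, and an aminomethyl group, whose methylene carbon stands on N8 and carries a terminal amino group. C3 is a methine carbon with two methyl groups and one hydrogen, and its fourth bond is the one to N8. C3 is the atom shared by the two changing bonds, and O4 and N8 are neighbours in the reactant, so the carbon exchanges one partner for the adjacent atom. The product is an isomer of the reactant with no formal charges. What is new in it is an isopropoxy group: C3 now bears O4, which links it to N8, and N8 is neutral with three substituents.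

Geometries from B3LYP-D3(BJ)/def2-SVP; on them electronic energies in the gas phase, barriers from the minimum at the reactant end of the path. At B3LYP-D3(BJ)/def2-SVP this step's barrier is 60.9 kcal/mol, at ωB97M-V/def2-TZVP 62.0 kcal/mol: a move by +1.1 kcal/mol. Its class, 145 steps computed alike, has a median of +0.6 kcal/mol for that change, with eight of ten from -2.4 kcal/mol to +2.8 kcal/mol: this step lies inside that span. Here the allowance outweighs the class's median move, +0.6 kcal/mol; the barrier at ωB97M-V/def2-TZVP of a next step computed alike is estimated by its barrier at B3LYP-D3(BJ)/def2-SVP with the class's median added, give or take 3.0 kcal/mol: it held in eight of ten or more of these steps. With nothing added this step's barriers at B3LYP-D3(BJ)/def2-SVP and at ωB97M-V/def2-TZVP lie 1.1 kcal/mol apart; the sum with the median, 61.5 kcal/mol, is 0.5 kcal/mol off, within the allowance. The 145 steps counted include this step.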